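`COC(=O)[N-:7][N+:2](C)=[CH2:5].C/[CH:6]=[CH:4]\CC#N`

Look at what sits on the reacting atoms. N7 carries the ester group and the formal negative charge. N2 carries a methyl group and the formal positive charge, and C5 next to it is a bare methylene end. In the other molecule, C6 bears a methyl group and C4 bears a cyanomethyl group. Here is the step as drawn: `COC(=O)[N-:7][N+:2](C)=[CH2:5].C/[CH:6]=[CH:4]\CC#N>>COC(=O)[N:7]1[N:2](C)[CH2:5][C@@H:4](CC#N)[C@H:6]1C`.

The step drawn here, read from left to right, is a 1,3-dipolar cycloaddition of an azomethine imine to an alkene.

What has to change? C5-C4 forms and N7-C6 forms, while C5-N2 and C4-C6 each drop to a single bond. The product holds a five-membered ring.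

What could you foresee from these structures alone? The forecaster reasoned that the ester group on N7 would spread the negative charge and make that nitrogen less nucleophilic. It reasoned that the distant cyano group would leave the alkene electronically ordinary. One would then expect a barrier above that of a bare azomethine imine. The forecaster reasoned that trading pi bonds for sigma bonds should release energy. It also reasoned that the lost delocalization into the ester group should cost part of that gain.

So how high is the climb? What follows is electronic energy at ωB97M-V/def2-TZVP on geometries from B3LYP-D3(BJ)/def2-SVP in the gas phase, with each barrier counted from the separated molecules, wherever nothing else is named. This step's numbers are for its endo transition state. The calculation gives a barrier of 9.6 kcal/mol at ωB97M-V/def2-TZVP//B3LYP-D3(BJ)/def2-SVP in the gas phase, in electronic energy, above the separated molecules. The blind forecast of 21.5 kcal/mol for the barrier in electronic energy above the separated molecules at ωB97M-V/def2-TZVP//B3LYP-D3(BJ)/def2-SVP in the gas phase proved 11.9 kcal/mol too high.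

Now walk through the kinds of energy. With the zero-point term in place you have a barrier of 11.1 kcal/mol at ωB97M-V/def2-TZVP//B3LYP-D3(BJ)/def2-SVP in the gas phase, in electronic energy with zero-point energy, above the separated molecules. Enthalpy comes next, with a barrier of 10.6 kcal/mol at ωB97M-V/def2-TZVP//B3LYP-D3(BJ)/def2-SVP in the gas phase, in enthalpy, above the separated molecules. The free energy of activation is the Gibbs energy difference between the saddle point and its starting state, the quantity that fixes the rate constant. The harmonic treatment yields a barrier of 24.9 kcal/mol at ωB97M-V/def2-TZVP//B3LYP-D3(BJ)/def2-SVP in the gas phase, in free energy (harmonic, 1 atm), above the separated molecules. Treating the low modes differently, you reach a barrier of 25.3 kcal/mol at ωB97M-V/def2-TZVP//B3LYP-D3(BJ)/def2-SVP in the gas phase, in free energy (low modes after Grimme, 1 atm), above the separated molecules. Change the standard state and you read a barrier of 23.0 kcal/mol at ωB97M-V/def2-TZVP//B3LYP-D3(BJ)/def2-SVP in the gas phase, in free energy (harmonic, 1 M), above the separated molecules. Both changes at once leave you with a barrier of 23.4 kcal/mol at ωB97M-V/def2-TZVP//B3LYP-D3(BJ)/def2-SVP in the gas phase, in free energy (low modes after Grimme, 1 M), above the separated molecules.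

And from where do you count? The two partners also form a complex, and that minimum serves as a second zero. From it you meet a barrier of 19.4 kcal/mol at ωB97M-V/def2-TZVP//B3LYP-D3(BJ)/def2-SVP in the gas phase, in electronic energy, above the complex of the two partners. Its counterpart is a barrier of 22.4 kcal/mol at ωB97M-V/def2-TZVP//B3LYP-D3(BJ)/def2-SVP in the gas phase, in free energy (harmonic, 1 atm), above the complex of the two partners.

Where does the step lead? The path has a reaction energy of -35.3 kcal/mol at ωB97M-V/def2-TZVP//B3LYP-D3(BJ)/def2-SVP in the gas phase, in electronic energy, between the minima at the two ends of the path. The step also has a reaction energy of -49.0 kcal/mol at ωB97M-V/def2-TZVP//B3LYP-D3(BJ)/def2-SVP in the gas phase, in electronic energy, between the separate, relaxed molecules of the two sides. The blind forecast of -27.0 kcal/mol for the reaction energy in electronic energy between the separate, relaxed molecules of the two sides at ωB97M-V/def2-TZVP//B3LYP-D3(BJ)/def2-SVP in the gas phase proved 22.0 kcal/mol too high.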